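`C#CCCCN1c2ccccc2[C:9](=[O:2])CS1(=O)=O.[FeH2:7]<-1<-2(<-[C-:5]#[O+])<-[P](C)(CC[NH:4]2CC[P:1]1(C)C)C`

Hydrides H7a and H7b sit on Fe7 beside its other ligands, and the partner is a ketone, with O2 on C9: `C#CCCCN1c2ccccc2[C:9](=[O:2])CS1(=O)=O.[FeH2:7]<-1<-2(<-[C-:5]#[O+])<-[P](C)(CC[NH:4]2CC[P:1]1(C)C)C>>C#CCCCN1c2ccccc2[C@@H:9]([O-:2])CS1(=O)=O.[FeH+:7]<-1<-2(<-[P](CC[NH:4]2CC[P:1]1(C)C)(C)C)<-[C-:5]#[O+]`. At the start Fe7 holds carbon monoxide and an amine pincer with two dimethylphosphino arms. The amine nitrogen N4 carries H4, and an ethylene link runs from it to P1. C9 lies in a ring fused to a benzene ring: it is bonded to that benzene ring on one side and to a methylene group on the other. The methylene leads to a sulfonyl group, whose sulfur is bonded to the ring nitrogen, and that nitrogen carries a pentynyl tail. At the start the two molecules form a single complex. The step is the shift of a hydride from a pincer complex of iron to a carbonyl group, as far as the ion pair. As the drawing has it, C9-H7b forms while Fe7-H7b breaks. In the drawn end C9 is a stereocentre bearing the former H7b and O2, O2 carries the negative charge as an alkoxide, Fe7 carries the positive charge, H7a remains on Fe7 and H4 remains on N4. The neural network potential OrbMol v2 produced both energies and geometries. The complex was taken as a singlet throughout.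

The forecaster was given the drawing, the kind of step, the method and a note on the starting form, but no number. The forecaster pictured an octahedral iron with its hydrides opposite each other, each loosening the other's hold, and judged that the electron-rich phosphino arms and the neutral amine made up for the pull of the carbon monoxide, leaving H7b strongly hydridic. It took the ketone for a good acceptor, with the sulfonyl neighbour withdrawing electrons and ready to stabilise the growing alkoxide, and it treated the pentynyl tail as a spectator. It expected H4 to reach O2 in the starting complex and to hold it harder as charge built, giving an outer-sphere transfer in which the ketone needed no place on the metal and the proton stayed on N4. Charge separation in the gas phase normally costs energy, it reasoned, but this pair stayed held by that hydrogen bond and by electrostatic attraction, with the cationic iron eased by its remaining hydride, which pointed to a roughly thermoneutral or mildly uphill step with a low barrier. It placed the saddle point early to central, with H7b still far from C9 and its bond to Fe7 only modestly stretched.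

OrbMol v2 aims to copy ωB97M-V/def2-TZVPD, and a small network taught at this level on like steps corrected the electronic energies. The electronic energies include no zero-point energy, and a hydrogen moves in this step. The scale is gas-phase electronic energy, from the starting form. The step carries a barrier of 7.3 kcal/mol. Just one starting arrangement and conformer of the partners was followed. The forecast of 7.0 kcal/mol for the barrier lay 0.3 kcal/mol too low. The end lies 1.0 kcal/mol below the start, which leaves a barrier of 8.3 kcal/mol for the way back. What does the top look like around the travelling hydride? C9-H7b is 1.69 Å at the top, and Fe7-H7b is 1.63 Å at the top. The guess of 1.70 Å for C9-H7b at the saddle turned out 0.01 Å too long, and the guess of 1.63 Å for Fe7-H7b at the saddle point met the computed value. What holds the ketone oxygen there? O2···H4 is 1.83 Å at the top, and N4-H4 is 1.03 Å at the top. O2-C9 reads 1.24 Å at the top. What of the ligands on the metal? Fe7-H7a is 1.55 Å at the top, and Fe7-P1 is 2.18 Å at the top. At the top Fe7-N4 stands at 2.07 Å, and at the top Fe7-C5 stands at 1.76 Å. How does the step finish? The step ends at an ion pair, in which O2 is held by H4 on N4. At the end H7b still bridges to Fe7, though the drawing shows no bond. No bond lengths are given for the start and the end, as too few were checked.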